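Let us put both reactions on the board and look at them for a while before we do anything else. On the left we write `C[C:10](C(N)(N)C[CH3:3])=[O:4]>>C[C:10]1([OH:4])C(N)(N)C[CH2:3]1`, and on the right `Oc1[nH][cH:2][c:11]([NH2:12])[n:8]1>>OC1=[N+:8]=[C-:11][C@H:2]([NH2:12])N1`. They share no molecule, and we call them the first reaction and the second reaction, in the order of the drawings.

We turn to the first reaction. What goes in is `C[C:10](C(N)(N)C[CH3:3])=[O:4]`, an open chain with a ketone in it. C10 is the carbonyl carbon, doubly bonded to O4, and it carries a methyl group on one side. On its other side stands a carbon with two amino groups and an ethyl group. C3 is the end carbon of the ethyl group, a methyl carbon, and H3 is one of its three hydrogens. We count the bonds to hydrogen while we are here: three on the methyl group next to the carbonyl, five on the ethyl group, four on the two amino groups, twelve altogether.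

Now the changes. C3-H3 breaks and O4-H3 forms: the hydrogen leaves carbon for the carbonyl oxygen. C3-C10 forms, and C10-O4 drops to a single bond. Two bonds form and one breaks. The reacting atoms C3, C10, O4 and H3 form a ring of four at the saddle point. What comes out is `C[C:10]1([OH:4])C(N)(N)C[CH2:3]1`. The chain has become a four-membered carbon ring. The ketone is gone, and in its place we see a hydroxyl group on a ring carbon that still carries its methyl group, next to the carbon with the two amino groups.

The level is ωB97M-V/def2-TZVP on geometries from B3LYP-D3(BJ)/def2-SVP in the gas phase throughout; each barrier is counted from the minimum at the reactant end of the path. Temperature 298.15 K; zero-point and thermal terms from a frequency calculation at B3LYP-D3(BJ)/def2-SVP. The first reaction's barrier in kcal/mol: electronic energy 86.2; with zero-point energy 82.6; enthalpy 81.9; free energy (harmonic, 1 atm) 83.8; free energy (low modes after Grimme, 1 M) 83.5.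

Now the second reaction. What goes in is `Oc1[nH][cH:2][c:11]([NH2:12])[n:8]1`, a five-membered ring with two nitrogens in it, an imidazole. The carbon between the two ring nitrogens bears a hydroxyl group. N8 is the ring nitrogen that has no hydrogen, and next to it comes C11, which bears the amino group with N12. Next to C11 stands C2, with one hydrogen, and then comes the ring nitrogen that has a hydrogen of its own. Again we count the bonds to hydrogen: two on N12, one on C2, one on the ring nitrogen, one on the hydroxyl oxygen, five altogether.

N12-C11 breaks and N12-C2 forms: the amino group steps from one ring carbon to its neighbour, with both its hydrogens still on it. One bond forms and one breaks. N12, C11 and C2 form a ring of three at the saddle point. C11-C2 drops to a single bond. C11-N8 gains double-bond character, and it lies outside the triangle. What comes out is `OC1=[N+:8]=[C-:11][C@H:2]([NH2:12])N1`. The ring still has its five atoms. C2 now has four single bonds, to its hydrogen, to N12, to the ring nitrogen and to C11, and it is drawn as a stereocentre. C11 has no substituent left and is drawn with a negative formal charge. N8 is drawn with a positive formal charge and with double bonds to both its ring neighbours.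

From electronic energy to free energy, the second reaction's barrier in kcal/mol reads 86.1 (electronic energy), 84.3 (zero-point energy added), 83.9 (enthalpy), 84.7 (free energy, harmonic, 1 atm), 84.7 (free energy, low modes after Grimme, 1 M). A move of the standard state from 1 atm to 1 M changes neither free-energy barrier: one species goes in and one saddle point comes out in each reaction. Apart from the standard state, the last step moves the first reaction's barrier by -0.3 and the second's by 0.0 kcal/mol: the low modes' treatment after Grimme.

Now we stand back and read the two drawings against each other. Both have amino groups, one oxygen and a ring somewhere. On the left a ring is made from a chain; on the right the ring is there at the start and is there at the end. The left-hand product carries no formal charges, and the right-hand product carries a pair of them. In the ketone a hydrogen changes partners; in the imidazole every hydrogen keeps the atom it starts on. Much else differs too: a carbonyl group here, a ring of alternating bonds there, a carbon-carbon bond made here, a carbon-nitrogen bond there.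

Setting the two drawings next to each other, we read that one or more of the bonds that form or break in the first reaction end at a hydrogen atom, in the second reaction none does; both start from one molecule and end as one. For the ketone, whose H3 goes from C3 to O4, the calculation has company: among the 345 reactions from one molecule, where a hydrogen goes from carbon to oxygen, the zero-point step has a median of -4.1 and its first and last tenth at -5.2 and -2.9 kcal/mol: the first reaction's, -3.6 kcal/mol, lies between these two tenths. Where the amino group walks across the triangle of N12, C11 and C2, -1.8 kcal/mol is the second reaction's zero-point step; the 665 reactions from one molecule with no hydrogen among the atoms whose bonds form or break, whose changing bonds close a ring of three, have a median of -1.8, with the first tenth at -2.6 and the last at -1.0 kcal/mol: it lies between the two tenths. Hydrogen transfer on one side of the board, amino shift on the other: adding zero-point energy moves the first reaction's barrier by -3.6 and the second reaction's by -1.8 kcal/mol: the first reaction's step is the lower by 1.8 kcal/mol. C3-H3 is the bond to hydrogen that breaks in the ketone, and in the computed spectra above 2,500 cm-1 the first reaction has twelve modes in the reactant and eleven at the saddle point, the second five and five; in both the first count equals the number of bonds to hydrogen atoms. Sorting the stretches of the bonds to hydrogen from everything else in each molecule, we find that of the two zero-point steps the modes above 2,500 cm-1 give -4.3 in the first reaction and -0.5 kcal/mol in the second, 3.8 kcal/mol apart, the lower in the first reaction; all other modes together give +0.7 in the first and -1.3 kcal/mol in the second. Pairs like ours, a hydrogen transfer placed beside a shift of heavy atoms, have been counted too: the zero-point step is the lower where a hydrogen is among the atoms whose bonds form or break, as in 79 of 100 pairs of this kind. The modes above 2,500 cm-1 are the stretches of the bonds to hydrogen; in the first reaction the one such bond that breaks has no stretch of that kind at the saddle point: it has become the motion over the barrier, which carries no zero-point energy: so the first reaction's barrier with zero-point energy falls. Back at the two whole drawings, ring closure to the cyclobutanol and amino shift on the imidazole, the two barriers, within 1.0 kcal/mol of each other in electronic energy, lie 1.2 kcal/mol apart in free energy (low modes after Grimme, 1 M), the second reaction's the higher.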